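What actually happens to the silicon in `C[SiH2:5][CH2:9]/[CH:1]=[CH:4]/CC#N>>C[SiH2:5][C@@H:4](CC#N)[CH:1]=[CH2:9]`, and what does it cost?

Start with the drawing and the atoms around the silicon. Si5 carries a methyl group and two hydrogens, and its fourth bond goes to C9, a methylene carbon. C9 is joined to C1, and C1 is double-bonded to C4. C4 holds one hydrogen and a methylene that leads on to the cyano group. On the right-hand side, Si5 is bonded to C4, and C9 has become the methylene end of a double bond.

As drawn, from left to right, this step is a 1,3-silyl shift of an allylsilane.

So Si5-C4 forms and Si5-C9 breaks in the same step. C1-C4 drops to a single bond and C9-C1 rises to a double bond. That leaves some questions for the saddle point. How long are the two silicon-carbon bonds there? How far has each come? Where does that point lie between reactant and product?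

The silicon begins with an Si5-C9 distance of 1.91 Å at the reactant end of the path. The saddle point shows Si5-C4 at 2.33 Å and Si5-C9 at 2.35 Å at the transition state. The new bond ends with an Si5-C4 distance of 1.92 Å at the product end of the path.

To follow the bonds by their order, note that the bond orders are of Wiberg's kind, in the IAO basis and the charges are IAO charges, at B3LYP-D3(BJ)/def2-SVP. The silicon holds an Si5-C4 bond order of 0.27 at the transition state beside an Si5-C9 bond order of 0.25. Si5-C4 has made 29% of its change in bond order, and Si5-C9 has made 74% of its change in bond order. Which of the two has come further? Si5-C9 is further along than Si5-C4 at the transition state. On average the two forming and breaking bonds stand at 51% of their change in bond order at the transition state, and the transition state is central. Along the path the bonds change in one stage, with a synchronicity of 0.56 at the transition state.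

What about the charges on the silicon and on the carbon it is reaching? The calculation has Si5 with a charge of 0.80 e at the reactant end of the path, then Si5 with a charge of 0.90 e at the transition state. For the carbon, the same comparison runs from C4 with a charge of -0.16 e at the reactant end of the path to C4 with a charge of -0.28 e at the transition state.

Now, how high is the climb, and where does the step end? For the energies, what follows is free energy (low modes after Grimme, 1 atm) at M06-2X/def2-TZVP on geometries from B3LYP-D3(BJ)/def2-SVP in the gas phase wherever nothing else is named, with each barrier counted from the minimum at the reactant end of the path. The climb comes out as a 45.7 kcal/mol barrier in free energy (low modes after Grimme, 1 atm) above the minimum at the reactant end of the path at M06-2X/def2-TZVP//B3LYP-D3(BJ)/def2-SVP in the gas phase. The step closes on a reaction energy in free energy (low modes after Grimme, 1 atm) between the minima at the two ends of the path at M06-2X/def2-TZVP//B3LYP-D3(BJ)/def2-SVP in the gas phase that comes to 3.2 kcal/mol.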